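`C[C:2](=O)[O:4]/[C:9](C)=[N:7]/c1ccncc1`

Bonds to make and break, by label: N7-C2 and O4-C2, in `C[C:2](=O)[O:4]/[C:9](C)=[N:7]/c1ccncc1>>C[C:2](=O)[N:7](c1ccncc1)[C:9](C)=[O:4]`. As drawn, from left to right, this step is a Mumm rearrangement.

The left side is one molecule. C9 carries a methyl group, a single bond to O4 and a double bond to N7. O4 links C9 to C2, the carbonyl carbon of an acetyl group, and C2 has a methyl group and a doubly bonded oxygen of its own. N7 has two partners on this side: C9 and a pyridine ring, attached through the ring carbon opposite the ring nitrogen. The right side is also one molecule, an isomer of the left one and an imide. Its N7 has three partners: the same pyridine ring carbon, C2 and C9, with C2 and C9 each the carbonyl carbon of an acetyl group. O4 is the carbonyl oxygen on C9 here.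

N7-C2 is the new bond, joining the nitrogen to the acetyl carbon. O4-C2 is lost: C2 passes from O4 to N7. C9-O4 rises to a double bond. C9-N7 drops to a single bond.

A reaction energy is the difference between the reactant and the product, each at its lowest located minimum; only the level of the energy changes: the geometries are those of B3LYP-D3(BJ)/def2-SVP; all energies are electronic energies in the gas phase. This step's reaction energy is -12.4 kcal/mol at B3LYP-D3(BJ)/def2-SVP and -10.1 kcal/mol at B3LYP-D3(BJ)/def2-TZVP: a shift of +2.3 kcal/mol. Over 147 counted steps of this class, the median shift is +2.1 kcal/mol and eight of ten fall between +1.2 kcal/mol and +2.8 kcal/mol; this step, one of those counted, lies inside that span. Given a further step of the class, add 2.1 kcal/mol to the value at B3LYP-D3(BJ)/def2-SVP, and the result estimates its reaction energy at B3LYP-D3(BJ)/def2-TZVP, with a margin of 0.9 kcal/mol (how far the span above reaches from its median); such a margin covers the move from one level to the other and says nothing of the error left at the second. This step by the rule: -12.4 kcal/mol plus 2.1 kcal/mol comes to -10.3 kcal/mol, where B3LYP-D3(BJ)/def2-TZVP gives -10.1 kcal/mol, 0.2 kcal/mol away, inside the margin.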